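How does this ketone give up carbon monoxide, which bonds change, and how high is the barrier in the calculation?

Take the groups on and next to the reacting atoms, just as they stand in the drawing: `C[C@H:2]1[CH:1]=[C:5](c2ccncc2)[CH2:9][C:8]1=[O:3]>>C/[CH:2]=[CH:1]/[C:5](c1ccncc1)=[CH2:9].[C-:8]#[O+:3]`. As drawn, from left to right, this step is a cheletropic loss of carbon monoxide from a cyclic ketone to a diene.

The reactant has one ring of five carbons: C2, C1, C5, C9 and C8. C8 is the carbonyl carbon, with O3 doubly bonded to it, and its two ring neighbours are C2 and C9. C2 bears a methyl group and one hydrogen, and it is a stereocentre. C9 is a methylene carbon. C1 bears one hydrogen and is joined to C5 by the double bond of the ring. C5 carries a pyridine ring, attached through the carbon opposite the pyridine nitrogen.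

Now to the changes. Two bonds break, C2-C8 and C9-C8, and these are the two ring bonds at the carbonyl carbon. C8 therefore departs with O3, and the five-membered ring opens. The C8-O3 double bond of the ketone stands as a triple bond in carbon monoxide, drawn with a formal negative charge on C8 and a formal positive charge on O3. In the carbon chain left behind, C2-C1 rises to a double bond, C5-C9 rises to a double bond, and C1-C5 drops to a single bond. The new diene ends in a methylene group at C9, and its C2-C1 double bond is drawn trans, so the stereocentre at C2 is gone.

Barriers from the reactant at its lowest located minimum, in electronic energy, in the gas phase, on geometries optimised at B3LYP-D3(BJ)/def2-SVP. This step's barrier reads 52.6 kcal/mol at B3LYP-D3(BJ)/def2-SVP and 48.6 kcal/mol at B3LYP-D3(BJ)/def2-TZVP, a move by -4.0 kcal/mol. Among the 378 steps of its class computed alike the median move is -3.5 kcal/mol; between -4.0 kcal/mol and -2.7 kcal/mol lie eight of ten: this step lies at the lower edge of that span. A next step of this class computed alike: its barrier at B3LYP-D3(BJ)/def2-SVP plus the class's median, give or take 0.8 kcal/mol, is what to expect at B3LYP-D3(BJ)/def2-TZVP: it held in eight of ten or more of these steps. Tried on this step: 49.1 kcal/mol expected, 48.6 kcal/mol found at B3LYP-D3(BJ)/def2-TZVP: off by 0.5 kcal/mol, inside the allowance.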